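The bonds to break in `C[n:3]1[n:8][n:5][c:4](-c2ccc(-c3ccoc3)o2)[n:7]1>>C[N-:3][N+:7]#[C:4]c1ccc(-c2ccoc2)o1.[N:8]#[N:5]` are C4-N5 and N3-N8, both in one five-membered ring, and no bond forms between atoms that were apart. The reactant is a tetrazole, whose ring runs N3, N8, N5, C4, N7 and back to N3: four nitrogen atoms and the single carbon atom C4. It is drawn with no formal charges. A methyl group sits on N3, the only ring nitrogen that carries a substituent. C4 carries a furan ring, joined through a carbon next to the furan oxygen. The carbon on the other side of that oxygen carries a second furan ring, attached through a ring carbon that has no bond to its own oxygen. N7 stands in the ring between the two substituted atoms, while N8 and N5, the neighbouring pair between N3 and C4 on the other side, carry no group. The two breaks detach that pair from the rest of the ring, and it leaves as dinitrogen, with a triple bond between N8 and N5. The remaining atoms make up a nitrile imine, in which C4 is triply bonded to N7, N7 carries a positive formal charge and N3 a negative one. We have computed 48 reactions of this reaction's class ourselves and counted them into a card (the numbers of one class's reactions, counted together); as drawn, each of them is a loss of dinitrogen from a 2-substituted tetrazole to a nitrile imine; these reactions all start from a 2-methyltetrazole whose position 5 bears a furan-2-yl ring with a group at its own position 5. A barrier counts from the minimum at the reactant end of the path; all energies are electronic, at ωB97M-V/def2-TZVP//B3LYP-D3(BJ)/def2-SVP in the gas phase. The card's barriers: median 51.4 kcal/mol; eight in ten from 50.6 kcal/mol to 52.1 kcal/mol. On its own members, one left out at a time, the card's estimate errs by 0.5 kcal/mol on the mean and stays within two kcal/mol for 100% of them. The card's estimate for this reaction, made without it, comes to 51.4 kcal/mol. Computed for this reaction itself, the barrier is 51.1 kcal/mol. This reaction's barrier falls inside the span of eight of ten of the card's barriers. The estimate came out 0.3 kcal/mol too high, a miss smaller than the card's mean error of 0.5 kcal/mol. At the saddle point, C4-N5: between 1.80 Å and 1.81 Å in eight of ten of the card's reactions, 1.81 Å by the card's estimate, 1.81 Å in the calculation; N3-N8: between 2.07 Å and 2.13 Å in eight of ten of the card's reactions, 2.10 Å by the card's estimate, 2.09 Å in the calculation.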